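The reaction `c1ccc([C:3]#[N+:2][CH2-:1])cc1.FC(F)(F)[C:6]#[CH:8]>>FC(F)(F)[C:6]1=[CH:8][CH2:1][N:2]=[C:3]1c1ccccc1` calls for two new bonds, C3-C6 and C1-C8, and it breaks no bond outright. Start with the partner that carries the three-atom chain. In `[CH2-:1][N+:2]#[C:3]c1ccccc1` the phenyl ring is attached to C3, C3 is joined to N2 by a triple bond as drawn, and N2 is joined to the methylene end C1 by a single bond. The formal charges are drawn as plus on N2 and minus on C1, so the chain presents two carbons, C1 and C3, on either side of one nitrogen. The other partner, `[CH:8]#[C:6]C(F)(F)F`, offers a two-carbon unit: C6 holds the trifluoromethyl group, C8 is the terminal carbon with its one hydrogen, and a triple bond joins them. Each end of the chain has to meet one end of that triple bond. The product `FC(F)(F)[C:6]1=[CH:8][CH2:1][N:2]=[C:3]1c1ccccc1` tells which end meets which: C3 is bonded to C6, and C1 is bonded to C8. The phenyl ring and the trifluoromethyl group therefore stand on neighbouring ring atoms, C3 and C6, whereas C1 remains a methylene group, now flanked by N2 and C8. Walking round the product gives the ring C3, C6, C8, C1, N2 and back to C3: five ring atoms, three from the one partner and two from the other. As drawn, C6-C8 drops to a double bond in the ring. The carbon at C3 is doubly bound to the ring nitrogen in the product, and the methylene end keeps a single bond to that nitrogen. C8 keeps its hydrogen, and every atom of both partners ends up in the one product. The question now is the height of the saddle point on the way to this ring.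

Each number in a solvent rests on single points at the gas-phase geometries, in electronic energy at B3LYP-D3(BJ)/def2-SVP, and is set against the gas phase; the barrier is counted from the complex of the two partners; up to 0.5 kcal/mol counts as about the same. For this step the calculation gives a barrier of 3.2 kcal/mol in the gas phase. In acetonitrile the conductor-like model lowers the barrier by 0.1 kcal/mol and SMD lowers it by 0.1 kcal/mol: both count as about the same as in the gas phase. In toluene the conductor-like model lowers the barrier by 0.1 kcal/mol and SMD leaves it unchanged to the tenth of a kcal/mol: both count as about the same as in the gas phase. Between the two solvents in the conductor-like model the barrier differs by 0.0 kcal/mol, which counts as about the same. Charges are IAO charges. The labelled atoms are the methylene carbon C1, the nitrogen N2, the phenyl-bearing carbon C3, the trifluoromethyl-bearing carbon C6 and the terminal carbon C8; at them C3-C6 and C1-C8 form and C6-C8 drops to a double bond. The labelled atoms bear about as much charge, whatever its sign, at the transition state as at the reactant end of the path. In every 100 steps computed alike whose labelled atoms bear about as much charge, signs aside, at the transition state, acetonitrile in the conductor-like model lowers the barrier in 51, raises it in 16 and leaves it about the same in 33: this step belongs to the 33 with about the same barrier; in SMD acetonitrile leaves this step's barrier about the same.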